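What can be trusted before any calculation? Only the drawing. In `Cl[C:8]([CH:7]=[CH2:2])=[CH2:1]` the chlorine stands on C8, an inner carbon joined to the terminal methylene C1. The other inner carbon, C7, carries a hydrogen and is joined to the terminal methylene C2. In `Fc1ccc(C[CH:5]=[O:4])cc1` the carbonyl carbon C5 bears a hydrogen and a fluorobenzyl group, and O4 is bonded to C5 alone.

Which bonds must change? The two molecules can join in two ways, each closing a ring of six atoms. In the para product `Fc1ccc(C[C@@H:5]2[CH2:2][CH:7]=[C:8](Cl)[CH2:1][O:4]2)cc1`, C2-C5 and C1-O4 form. In the meta product `Fc1ccc(C[C@@H:5]2[CH2:1][C:8](Cl)=[CH:7][CH2:2][O:4]2)cc1`, C1-C5 and C2-O4 form. Either way C5-O4 drops to a single bond, C1-C8 and C2-C7 drop to single bonds, and C7-C8 rises to a double bond. Each of the two products can be reached by an endo and an exo path with the same bonds, which gives the endo para, exo para, endo meta and exo meta paths.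

What could be argued from the structures alone? The forecaster reasoned that the lone pairs of the chlorine would push density through C8 onto C1. It reasoned that the chlorine could also stabilise positive character at C8 once C1 had committed to C5. Forming C2-C5 first would leave the chlorine on the wrong end. The forecaster expected that the meta paths would lie below the para paths. The forecaster thought that an endo placement of the fluorobenzyl group would bring little orbital reward. It expected that endo would push the group toward the diene backbone and, in the meta case, toward the chlorine on C8. It judged that exo would let the group point into free space. Exo should therefore be favoured within each regiochemistry, and the regiochemical split should exceed the endo and exo split. Barriers should then rise from exo meta through endo meta and exo para to endo para.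

Unless something else is named, barriers are counted from the separated molecules and given in electronic energy, in the gas phase, at ωB97M-V/def2-TZVP//B3LYP-D3(BJ)/def2-SVP. On the four barriers: the blind forecast that the barriers would rise in the order the exo meta path, the endo meta path, the exo para path and the endo para path holds as far as the calculation tells them apart: in rising order of the barrier in electronic energy above the separated molecules at ωB97M-V/def2-TZVP//B3LYP-D3(BJ)/def2-SVP in the gas phase: the endo meta path, 23.3 kcal/mol, and the exo meta path, 23.5 kcal/mol, about the same; the endo para path, 25.5 kcal/mol, and the exo para path, 26.3 kcal/mol, about the same.

Can the two meta paths be told apart? The barrier in electronic energy above the separated molecules at ωB97M-V/def2-TZVP//B3LYP-D3(BJ)/def2-SVP in the gas phase of the exo meta path and that of the endo meta path lie 0.2 kcal/mol apart, which counts as about the same. The endo meta path and the exo meta path lie too close to name a winner.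

And across the fork between the two products? The barrier in electronic energy above the separated molecules at ωB97M-V/def2-TZVP//B3LYP-D3(BJ)/def2-SVP in the gas phase of the endo meta path lies 2.2 kcal/mol below that of the endo para path. The barrier in electronic energy above the separated molecules at ωB97M-V/def2-TZVP//B3LYP-D3(BJ)/def2-SVP in the gas phase of the exo para path lies 3.0 kcal/mol above that of the endo meta path.

Next come the bonds themselves, and they need a measure: bond orders are Wiberg bond orders in the IAO basis, at B3LYP-D3(BJ)/def2-SVP. What has happened to the new bonds on the para paths? C2-C5 has covered 47% of the way to its product bond order at the transition state of the endo para path, and C1-O4 has covered 37% of the way to its product bond order. C2-C5 has covered 46% of the way to its product bond order at the transition state of the exo para path, and C1-O4 has covered 38% of the way to its product bond order.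

Now the meta paths. C1-C5 has covered 46% of the way to its product bond order at the transition state of the endo meta path, and C2-O4 has covered 36% of the way to its product bond order. C1-C5 has covered 49% of the way to its product bond order at the transition state of the exo meta path, and C2-O4 has covered 34% of the way to its product bond order.

Is there one figure per path for the pair of bonds? For the para paths the calculation has a synchronicity of 0.87 at the transition state of the endo para path and a synchronicity of 0.89 at the transition state of the exo para path. The meta paths come to a synchronicity of 0.88 at the transition state of the endo meta path and a synchronicity of 0.82 at the transition state of the exo meta path.

Where on the way from reactants to products do these saddle points stand? The transition state is central in all four paths.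

And what of the products, once the ring has closed? In rising order of the reaction energy in electronic energy between the separate, relaxed molecules of the two sides at ωB97M-V/def2-TZVP//B3LYP-D3(BJ)/def2-SVP in the gas phase: the endo meta path, -29.8 kcal/mol, and the exo meta path, -29.6 kcal/mol, and the endo para path, -29.2 kcal/mol, and the exo para path, -29.1 kcal/mol, about the same.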